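Look at the two reactants, `C=C[C:4](C)=[CH2:1]` and `C[CH:3]([OH:2])[NH2:9]`, and put yourself in the seat of somebody who has only the drawings. The forecaster thought at once of a group transfer through a ring of reacting atoms. The forecaster reasoned that the amino alcohol would hand a hydrogen and its hydroxyl group to one double bond of the diene.

What do the drawings themselves say? The products are `[H]/[N:9]=[CH:3]/C` and `C=C[C:4](C)([OH:2])[CH3:1]`. H9-C1 forms and O2-C4 forms. N9-H9 breaks and C3-O2 breaks. C3-N9 rises to a double bond, and C4-C1 drops to a single bond. At the transition state the reacting atoms form a ring of six atoms.

How high would the barrier be? The forecaster reasoned that the alkene carries nothing to activate it and that the hydrogen on nitrogen is only weakly acidic, so the barrier should be high. It expected some relief as well. The forecaster argued that the nitrogen lone pair would help push the hydroxyl group out. It thought that C4, with its methyl and vinyl groups, could carry positive charge. The forecaster assumed that attraction between the two molecules would also help, so it guessed toward the bottom of the range it had in mind for such additions.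

Where would the hydrogen sit? The forecaster reasoned that a poorly acidic amine hydrogen should stand roughly between nitrogen and carbon. For the new bond from oxygen to carbon, the forecaster expected a long contact at the saddle point.

And the look of the transition state? The forecaster expected the two sides to be close in energy and the bonds to show mixed progress, so it guessed a central position.

The saddle point and the energies are the RGD1 data set's: electronic energies at B3LYP-D3/TZVP in the gas phase, each side as the set optimised it, each molecule on its own. The set assigned the saddle point to this reaction with a trained classifier and reports no path followed from it at a DFT level. Bond orders (Wiberg, IAO basis) and IAO charges are ours, at B3LYP-D3(BJ)/def2-SVP on the set's geometries.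

Begin with the hydrogen. The optimised saddle point has an H9-C1 distance of 1.35 Å at the transition state, next to an N9-H9 distance of 1.33 Å. The forecast of 1.35 Å for H9-C1 came out exactly right, which counts as a hit.

Now the oxygen, which stands between two carbons. The calculation finds an O2-C4 distance of 2.12 Å and a C3-O2 distance of 2.11 Å. On the forming side of that pair: the forecast of 2.10 Å for O2-C4 came out 0.02 Å too short, which counts as a hit.

How far has each bond come? For the hydrogen, H9-C1 has made 47% of its change in bond order, and N9-H9 has made 54% of its change in bond order. For the oxygen, O2-C4 has made 37% of its change in bond order, and C3-O2 has made 68% of its change in bond order. C3-O2 is further along than O2-C4 at the transition state. The two bonds that only change their order are C3-N9 and C4-C1: the computed structure shows C3-N9 with a bond order of 1.58 at the transition state and C4-C1 with a bond order of 1.31.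

You want one figure for all four? On average the four forming and breaking bonds stand at 51% of their change in bond order. As for where the saddle point stands between the two sides, the blind forecast that the transition state would be central holds: this is a central transition state.

That leaves the energies. Between the two sides lies a reaction energy of 3.2 kcal/mol. For the back reaction there is a reverse barrier of 57.0 kcal/mol above the separate products. In the forward direction you face a barrier above the separate reactants that comes to 60.2 kcal/mol. Here the blind forecast of 47.0 kcal/mol for the barrier came out 13.2 kcal/mol too low.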